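Picture what the forecaster had in front of it: the drawn reactant `CN=C=CO`, the drawn product `[H]/[O+]=[C-]\C=N/C`, the list of bonds that change, and the method. No energy, no length and no optimised geometry was on its desk. You can read the same things yourself from `CN=[C:6]=[CH:1][OH:7]>>[H]/[O+:7]=[C-:1]\[CH:6]=N/C`. H1 sits on C1, the carbon that also bears the hydroxyl oxygen O7. In the product the former H1 sits on C6, the carbon next door that carries the methylimino nitrogen. C1-H1 breaks and C6-H1 forms, and C1, C6 and H1 are the three atoms of the ring at the saddle point. C1 is left in the product with only two neighbours, C6 and O7.

How did the forecast go on from there? The forecaster reasoned that the electron pair of the old bond would stay on C1 as a carbene-like centre, supported by a lone pair of O7. It thought that a hydrogen shift over a tight three-centre bridge should be intrinsically costly. The forecaster judged the product to lie high above the reactant, and it reasoned that the return path should cost a further amount on top. The forward barrier was expected to be the two stacked on each other. From the same energy argument the forecaster inferred that the saddle point should look like the product. H1 was expected to stand closer to C6 than to C1 there, with the old bond stretched and the new one already short.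

Now to the optimised structures. Where does H1 stand on the bridge? At the saddle point you find C6-H1 measuring 1.29 Å at the transition state. The forecast of 1.24 Å for C6-H1 is 0.05 Å shorter than the calculated value and counts as a hit. On the other side of the bridge the geometry has C1-H1 measuring 1.44 Å. For this second distance, the forecast of 1.42 Å for C1-H1 is 0.02 Å shorter than the calculated value and counts as a hit.

How high is the pass? A word on conventions comes in here: what follows is electronic energy at ωB97M-V/def2-TZVP on geometries from B3LYP-D3(BJ)/def2-SVP in the gas phase wherever nothing else is named, with each barrier counted from the minimum at the reactant end of the path. With the methods side by side, keeping the structures of the saddle point and of the minima on both sides as B3LYP-D3(BJ)/def2-SVP gave them, the barrier in electronic energy above the minimum at the reactant end of the path in the gas phase is 54.6 kcal/mol at B3LYP-D3(BJ)/def2-SVP, 56.1 kcal/mol at M06-2X/def2-TZVP and 54.6 kcal/mol at ωB97M-V/def2-TZVP. On the height, then, the blind forecast of 70.0 kcal/mol for the barrier in electronic energy above the minimum at the reactant end of the path at ωB97M-V/def2-TZVP//B3LYP-D3(BJ)/def2-SVP in the gas phase lies 15.4 kcal/mol over the calculated value.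

One question is left: where along the path does the saddle point lie? You need bond orders for that, and the bond orders are of Wiberg's kind, in the IAO basis and the charges are IAO charges, at B3LYP-D3(BJ)/def2-SVP. By that count C6-H1 has covered 56% of the way to its product bond order at the transition state, while C1-H1 has covered 63% of the way to its product bond order. The bookkeeping over both bonds follows: on average the two forming and breaking bonds stand at 59% of their change in bond order. Regarding the place of the saddle point, the blind forecast that the transition state would be late does not hold: the saddle point is central.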